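In `C/[C:4](N)=[NH+:6]/[C-:2](C)O.[CH4:1]>>C[CH:4](N)[NH:6][C:2](C)(O)[CH3:1]` three bonds are at issue: C2-C1 forms, C4-H1 forms, and C1-H1 breaks. Read off the drawing, methane gives up its carbon C1 to C2 and its hydrogen H1 to C4. C2 bears a methyl group, a hydroxyl group and the formal negative charge. N6 bears the formal positive charge and joins C2 to C4, which carries a methyl group and an amino group. The product keeps that chain through N6, with a new methyl group on C2 and a new hydrogen on C4.

What has to be known here? How high is the saddle point at which these bonds change, and how far does that number depend on the level that reports it? The structures themselves come from one level: the saddle point and the minima on both sides were optimised at B3LYP-D3(BJ)/def2-SVP, and every other level here is a single point on those geometries. Any number needs its zero fixed: barriers are counted from the separated molecules; unless something else is named they are given in electronic energy, in the gas phase, at B3LYP-D3(BJ)/def2-SVP.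

What does the level of the geometry say? The calculation gives a barrier of 27.8 kcal/mol in electronic energy above the separated molecules at B3LYP-D3(BJ)/def2-SVP in the gas phase. Is the dispersion term part of that figure? A single point on the same structures brings a barrier of 33.0 kcal/mol in electronic energy above the separated molecules at B3LYP/def2-SVP//B3LYP-D3(BJ)/def2-SVP in the gas phase. At B3LYP-D3(BJ)/def2-SVP, in electronic energy, the D3(BJ) dispersion term lowers the barrier, counted from the separated molecules, by 5.2 kcal/mol.

One further level remains, with another functional and another basis set. What does it return for this saddle point? Its single point comes to a barrier of 28.5 kcal/mol in electronic energy above the separated molecules at ωB97M-V/def2-TZVP//B3LYP-D3(BJ)/def2-SVP in the gas phase. Going from B3LYP-D3(BJ)/def2-SVP to ωB97M-V/def2-TZVP//B3LYP-D3(BJ)/def2-SVP, in electronic energy in the gas phase, moves the barrier, counted from the separated molecules, by 0.8 kcal/mol, which counts as about the same.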